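Question: in the reaction `COC(=O)[N:4]=[N+:1]=[N-:7].CCC/[CH:2]=[CH:9]\C>>CCC[C@@H:2]1[N:7]=[N:1][N:4](C(=O)OC)[C@@H:9]1C`, how high is the barrier, how long are the two forming bonds at the transition state, and where on the path does the saddle point lie?

The forecaster could see the structures and the bonds that change; it could see no number of the calculation. The step drawn here, read from left to right, is a 1,3-dipolar cycloaddition of an azide to an alkene. Partner A is `COC(=O)[N:4]=[N+:1]=[N-:7]`, which bears N1, N4 and N7, and partner B is `C/[CH:9]=[CH:2]\CCC`, which bears C2 and C9. In partner A the ester group stands on N4, N1 is the central nitrogen and N7 is the terminal one. In partner B the double bond joins C2, which carries the propyl chain, to C9, which carries the methyl group. Two bonds form, N4-C9 and N7-C2. The product is a ring of five atoms. In it N1 and N7 are joined by a double bond, and the ester group stays on N4.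

The forecaster reasoned that the ester group made the whole azide rather electrophilic. It reasoned that the plain dialkyl alkene would be the electron-rich partner. It thought that the filled orbital of the alkene should interact most strongly with the terminal nitrogen N7. The forecaster judged N7 to be the open end of the dipole and expected N4 to be the encumbered one. It expected N7-C2 to be the shorter forming bond at the transition state and N4-C9 the longer one. On the barrier the forecaster expected a sluggish addition to an unactivated alkene. The cis arrangement of the alkene should add resistance, and the ester group should speed the reaction somewhat. It concluded that these effects would largely offset. The forecaster expected a central transition state with the ring clearly taking shape and the azide bending.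

The answer begins with the geometry of the saddle point, where the reacting atoms form a ring of five atoms. The optimised structure has an N4-C9 distance of 2.22 Å at the transition state. The forecast of 2.30 Å for N4-C9 proved 0.08 Å too long, which counts as a hit. The second forming bond comes out with an N7-C2 distance of 2.16 Å. The forecast of 2.15 Å for N7-C2 proved 0.01 Å too short, which counts as a hit. The path ends with an N4-C9 distance of 1.47 Å at the product end of the path and an N7-C2 distance of 1.49 Å.

How far have the bonds come at the saddle point? Bond orders are Wiberg bond orders in the IAO basis and charges are IAO charges, at B3LYP-D3(BJ)/def2-SVP. The two forming bonds appear as N4-C9 with a bond order of 0.27 at the transition state and N7-C2 with a bond order of 0.35. The bonds that were there from the start appear as N4-N1 with a bond order of 1.34, N1-N7 with a bond order of 2.14 and C9-C2 with a bond order of 1.53. N4-C9 has covered 28% of the way to its product bond order, and N7-C2 has covered 36% of the way to its product bond order. The two forming bonds have made 32% of their change in bond order on average. Along the path the bonds change in one stage. On the place of the saddle point along the path, the blind forecast that the transition state would be central does not hold: the saddle point is early.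

What remains is the energy. The level is ωB97M-V/def2-TZVP//B3LYP-D3(BJ)/def2-SVP in the gas phase, the energies are given in electronic energy and a barrier is counted from the complex of the two partners, unless something else is named. Between the two partners, the frontier orbitals offer two gaps. The gap from the HOMO of partner A to the LUMO of partner B at B3LYP-D3(BJ)/def2-SVP, 8.8 eV, is larger than the gap from the HOMO of partner B to the LUMO of partner A at B3LYP-D3(BJ)/def2-SVP, 5.1 eV. Next comes the charge on each partner. Partner A has taken up 0.16 e of charge at the transition state, and partner B has given up 0.16 e of charge at the transition state. The next question is what each partner pays to take on its shape at the saddle point. The electronic distortion energy of partner B at B3LYP-D3(BJ)/def2-SVP in the gas phase, 7.7 kcal/mol, is smaller than that of partner A, 23.9 kcal/mol. The 23.9 kcal/mol of electronic energy to distort partner A, the 7.7 kcal/mol of electronic energy to distort partner B and the electronic interaction energy of -18.6 kcal/mol between them add up to the barrier of 13.0 kcal/mol in electronic energy above the separated molecules at B3LYP-D3(BJ)/def2-SVP in the gas phase. The step closes with a -29.8 kcal/mol reaction energy in electronic energy between the minima at the two ends of the path at ωB97M-V/def2-TZVP//B3LYP-D3(BJ)/def2-SVP in the gas phase. For the question as posed, the calculation arrives at a barrier that comes to 24.1 kcal/mol in electronic energy above the complex of the two partners at ωB97M-V/def2-TZVP//B3LYP-D3(BJ)/def2-SVP in the gas phase. The blind forecast of 22.0 kcal/mol for the barrier in electronic energy above the complex of the two partners at ωB97M-V/def2-TZVP//B3LYP-D3(BJ)/def2-SVP in the gas phase proved 2.1 kcal/mol too low.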